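On seeing `COC[C@:3]1(C)[C:9](=O)[CH:2]=[C:8]1C>>COC/[C:3](C)=[C:8](/C)[CH:2]=[C:9]=O`, the forecaster reasoned that two opposing factors would set the barrier. As drawn, from left to right, this step is an electrocyclic ring opening of a cyclobutenone to a vinylketene.

What do the structures themselves offer? The ring holds four atoms: C3, C9, C2 and C8. C3 is a quaternary carbon that bears a methyl group and a methoxymethyl group. C9 is the carbonyl carbon, C2 is the ring methine, and C8 bears the second methyl group. The oxygen of the methoxymethyl group lies one carbon away from C3. Going from left to right, C9-C3 breaks, C8-C3 rises to a double bond, C9-C2 rises to a double bond, and C2-C8 drops to a single bond. No atom moves from one place to another, and C9 keeps its oxygen as the ketene carbon of the open chain.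

How high should the barrier be? Opening the four-membered ring should lower it. The forecaster thought that the alkyl groups on C3 would give some stabilisation to the alkene developing there. It reasoned that the loss of conjugation between the carbonyl and the ring alkene would work against the opening, and that making a ketene would add a cost. The forecaster judged that the methoxymethyl group would act mainly as an alkyl group. Its oxygen lone pairs were expected to stay out of reach of the forming pi system. The forecaster inferred one firm figure from this balance.

How far should the breaking bond stretch, and where should the transition state sit? The forecaster reasoned that the bond would start near a normal single-bond length and stretch a good way, while the pi reorganisation should be only partly developed. The forecaster expected a step close to thermoneutral or mildly uphill, so the transition state should sit near the middle of the path.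

Now the climb itself. What follows is electronic energy at B3LYP-D3(BJ)/def2-TZVP on geometries from B3LYP-D3(BJ)/def2-SVP in the gas phase wherever nothing else is named, with each barrier counted from the reactant at its lowest located minimum. The calculation gives a 25.6 kcal/mol barrier in electronic energy above the reactant at its lowest located minimum at B3LYP-D3(BJ)/def2-TZVP//B3LYP-D3(BJ)/def2-SVP in the gas phase. The blind forecast of 28.0 kcal/mol for the barrier in electronic energy above the reactant at its lowest located minimum at B3LYP-D3(BJ)/def2-TZVP//B3LYP-D3(BJ)/def2-SVP in the gas phase lies 2.4 kcal/mol over the calculated value. For the whole step, from ring to open chain, the computed result is a reaction energy of 0.4 kcal/mol in electronic energy between the separate, relaxed molecules of the two sides at B3LYP-D3(BJ)/def2-TZVP//B3LYP-D3(BJ)/def2-SVP in the gas phase.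

What happens to the breaking bond? The optimised structures have C9-C3 at 1.57 Å at the reactant end of the path and C9-C3 at 2.13 Å at the transition state. The forecast of 2.15 Å for C9-C3 is 0.02 Å longer than the calculated value and counts as a hit.

And the electrons at the saddle point? By bond order is meant the Wiberg bond order in the IAO basis, by charge the IAO charge, at B3LYP-D3(BJ)/def2-SVP. The breaking bond appears as C9-C3 with a bond order of 0.39 at the transition state. Around it stand C9-C2 with a bond order of 1.36, C8-C3 with a bond order of 1.29 and C2-C8 with a bond order of 1.37.

What of the two carbons that part company? The carbonyl carbon shows a charge of 0.37 e on C9 at the reactant end of the path and a charge of 0.38 e on C9 at the transition state. Its partner in the ring shows a charge of -0.04 e on C3 at the reactant end of the path and a charge of -0.08 e on C3 at the transition state.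

Last comes the look of the path. Along the path the bonds change in one stage. C9-C3 stands at 59% of its change in bond order at the transition state. The blind forecast that the transition state would be central holds: the transition state is central.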